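`Fc1ccccc1[C:1]#[N+:3][S-:7].CS[C:2]#[C:8]C>>CS[c:2]1[c:1](-c2ccccc2F)[n:3][s:7][c:8]1C`

`Fc1c(F)c(F)c([C:1]#[N+:3][S-:7])c(F)c1F.CS[C:2]#[C:8]C>>CS[c:2]1[c:1](-c2c(F)c(F)c(F)c(F)c2F)[n:3][s:7][c:8]1C`

The two reactions drawn here belong to one class: read from left to right, each is a 1,3-dipolar cycloaddition of a nitrile sulfide to an alkyne.

Same in both: the alkyne `C[C:8]#[C:2]SC`, with the triple bond between C2 and C8, a methylthio group on C2 and a methyl group on C8. Also the same is the reacting core of the other partner, the three-atom chain C1, N3, S7: C1 is triple-bonded to N3, N3 bears the positive formal charge, and S7, bonded to N3, bears the negative one. Two bonds form in both reactions, C1-C2 and S7-C8, and these close the ring. Nothing breaks as drawn: C1-N3 and C2-C8 each start as triple bonds and end as bonds of the new ring, their atoms still joined. Ring count, for my own check: C1, C2, C8, S7, N3, so five atoms, with N3 and S7 bonded to each other.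

What differs is the aryl group on C1. The 2-fluorophenyl member starts from `Fc1ccccc1[C:1]#[N+:3][S-:7]`: a benzene ring with one fluorine, on the ring carbon next to the one bound to C1. The pentafluorophenyl member starts from `Fc1c(F)c(F)c([C:1]#[N+:3][S-:7])c(F)c1F`: all five remaining ring positions carry fluorine. In both, the group is bonded directly to C1, one end of the new bond C1-C2; its fluorines are on the benzene ring, and none is on a reacting atom.

Products: the 2-fluorophenyl member gives `CS[c:2]1[c:1](-c2ccccc2F)[n:3][s:7][c:8]1C`, the pentafluorophenyl member `CS[c:2]1[c:1](-c2c(F)c(F)c(F)c(F)c2F)[n:3][s:7][c:8]1C`. Both are isothiazoles with the aryl group on C1, the methylthio group on C2 and the methyl group on C8.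

Electronic energy and the level B3LYP-D3(BJ)/def2-SVP hold for every barrier here; at 1.0 kcal/mol or less a gap counts as too close to call; for either member a barrier is the height above the separated molecules; the geometries come from the gas phase for both media.

In the gas phase the calculation gives 7.5 kcal/mol for the 2-fluorophenyl member and 5.9 kcal/mol for the pentafluorophenyl member: the two lie 1.6 kcal/mol apart, and the pentafluorophenyl member has the lower barrier.

The barriers in a conductor-like polarizable continuum model of toluene are 8.6 kcal/mol for the 2-fluorophenyl member and 7.2 kcal/mol for the pentafluorophenyl member: the pentafluorophenyl member has the lower one, by 1.4 kcal/mol.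

The 2-fluorophenyl member's barrier moves by +1.1 kcal/mol from the gas phase to the conductor-like model of toluene, the pentafluorophenyl member's by +1.3 kcal/mol; the gap, the pentafluorophenyl member's barrier less the 2-fluorophenyl member's, goes from -1.6 kcal/mol to -1.4 kcal/mol: a move of 0.2 kcal/mol.

With 312 pairs of 247 reactions of this class counted, by size, the median move is 1.2 kcal/mol for a barrier and 0.1 kcal/mol for a gap, and eight gaps of ten move by 0.3 kcal/mol or less; counted over the 99 pairs whose gap is called in the gas phase: the same order in the conductor-like model of toluene in 91, the other order in none, too close to call in 8; this pair is among those counted.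

When a further pair of the class is taken up, the gap in the conductor-like model of toluene is usually found within 0.3 kcal/mol of the gap in the gas phase; a single barrier is another matter: its median move, 1.2 kcal/mol, is at least twice the gap's, 0.1 kcal/mol; these numbers are on the change of medium alone, not on how true the continuum model is.

Here the gap moves by 0.2 kcal/mol and so lies within the 0.3 kcal/mol that eight of ten keep; the pair's order holds: the pentafluorophenyl member has the lower barrier in the gas phase and in the conductor-like model of toluene.

How often such an estimate holds was counted on some computed cases of the class; for further cases it may hold less often.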